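`O=[c:7]1[o:5][c:4](-c2ccc(-c3ccccc3Cl)cc2)[n:1][s:3]1`

The bonds to track through this step are C4-O5 and S3-C7, with C4-N1 and C7-O5 beside them: `O=[c:7]1[o:5][c:4](-c2ccc(-c3ccccc3Cl)cc2)[n:1][s:3]1>>O=[C:7]=[O:5].Clc1ccccc1-c1ccc([C:4]#[N+:1][S-:3])cc1`. The step drawn here, read from left to right, is a loss of carbon dioxide from a 1,3,4-oxathiazol-2-one to a nitrile sulfide.

The two bonds that break are C4-O5 and S3-C7, and no bond forms between atoms that were apart. The reactant is a five-membered ring: C7 is joined to O5 and S3, C4 to O5 and N1, and N1 to S3. C7 carries an unlabelled oxygen outside the ring as a carbonyl group. C4 carries the ring's one substituent, a benzene ring whose para carbon is joined to a second benzene ring. That second ring has a chlorine on the carbon next to the link between the two rings. N1 and S3 carry no substituent.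

The product side has two separate molecules. One is carbon dioxide, built from C7, O5 and the carbonyl oxygen. C7-O5 is a single bond in the ring and rises to a double bond here, and C7 has two double bonds to oxygen. The other is the nitrile sulfide, an open chain of C4, N1 and S3 on the same aryl group. C4-N1, drawn double in the ring, is a triple bond in this molecule. N1 bears a positive formal charge and S3 a negative one. S3 has N1 as its sole neighbour, and C4 has N1 and one aryl carbon as its two neighbours.

The geometries come from B3LYP-D3(BJ)/def2-SVP and stay the same at both levels; all energies are electronic energies in the gas phase; each reaction energy is taken between the separate, relaxed molecules of the two sides. The reaction energy of this step is 14.5 kcal/mol at B3LYP-D3(BJ)/def2-SVP, 11.6 kcal/mol at B3LYP-D3(BJ)/def2-TZVP; the shift is -2.9 kcal/mol. For this class (261 counted steps), the shift has a median of -2.9 kcal/mol, eight of ten from -3.2 kcal/mol to -2.2 kcal/mol; among those counted, this step lies inside that span. For a further step of this class, the estimate of the reaction energy at B3LYP-D3(BJ)/def2-TZVP is the value at B3LYP-D3(BJ)/def2-SVP less 2.9 kcal/mol, with a margin of 0.7 kcal/mol (how far the span above reaches from its median); what the margin covers is the shift's spread among the counted steps, not the error of either level. Worked on this step, 14.5 kcal/mol less 2.9 kcal/mol makes 11.6 kcal/mol: the value at B3LYP-D3(BJ)/def2-TZVP, to the tenth. This step's reaction energy is better taken from ωB97M-V/def2-TZVP, which on the same geometries gives +21.9 kcal/mol.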